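`COC(=O)[C:1](C)=[N+:5]=[N-:4].C1COC([C:9]#[CH:3])O1`

Two bonds have to be made, C1-C9 and N4-C3, in `COC(=O)[C:1](C)=[N+:5]=[N-:4].C1COC([C:9]#[CH:3])O1>>COC(=O)[C@@:1]1(C)[N:5]=[N:4][CH:3]=[C:9]1C1OCCO1`. C1-N5 drops to a single bond, and C9-C3, a triple bond as drawn, ends as the double bond of the new ring. None of the drawn bonds breaks outright. C1 carries the methyl and ester groups, C9 carries the ring with two oxygen atoms, and C3 carries a hydrogen. C1, C9, C3, N4 and N5 close a ring of five atoms. The step drawn here, read from left to right, is a 1,3-dipolar cycloaddition of a diazo compound to an alkyne.

How high is the saddle point above the complex of the two partners? Which number deserves the name of barrier once zero-point energy, enthalpy and free energy come in? And how far do level and medium move it?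

Unless the sentence names something else, read every energy as electronic energy at ωB97M-V/def2-TZVP on geometries from B3LYP-D3(BJ)/def2-SVP in the gas phase and every barrier as measured from the complex of the two partners. The calculation finds a barrier that comes to 21.5 kcal/mol in electronic energy above the complex of the two partners at ωB97M-V/def2-TZVP//B3LYP-D3(BJ)/def2-SVP in the gas phase. The next kind of energy along the way brings a barrier that comes to 21.6 kcal/mol in electronic energy with zero-point energy above the complex of the two partners at ωB97M-V/def2-TZVP//B3LYP-D3(BJ)/def2-SVP in the gas phase. Enthalpy is next, with a barrier that comes to 20.5 kcal/mol in enthalpy above the complex of the two partners at ωB97M-V/def2-TZVP//B3LYP-D3(BJ)/def2-SVP in the gas phase. Free energy brings a barrier that comes to 25.0 kcal/mol in free energy (harmonic, 1 atm) above the complex of the two partners at ωB97M-V/def2-TZVP//B3LYP-D3(BJ)/def2-SVP in the gas phase.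

The treatment of low modes after Grimme gives each vibration an entropy between that of a harmonic oscillator and that of a free rotor, nearer the rotor the softer the vibration, while zero-point energy and enthalpy stay harmonic. That treatment yields a barrier that comes to 23.5 kcal/mol in free energy (low modes after Grimme, 1 atm) above the complex of the two partners at ωB97M-V/def2-TZVP//B3LYP-D3(BJ)/def2-SVP in the gas phase. A change of standard state is the remaining variation, and the harmonic route then gives a barrier that comes to 25.0 kcal/mol in free energy (harmonic, 1 M) above the complex of the two partners at ωB97M-V/def2-TZVP//B3LYP-D3(BJ)/def2-SVP in the gas phase. The route with low modes after Grimme gives a barrier that comes to 23.5 kcal/mol in free energy (low modes after Grimme, 1 M) above the complex of the two partners at ωB97M-V/def2-TZVP//B3LYP-D3(BJ)/def2-SVP in the gas phase.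

Now the same geometries at other levels. On the geometries optimised at B3LYP-D3(BJ)/def2-SVP, the saddle point's and those of the minima on both sides, the barrier in electronic energy above the complex of the two partners in the gas phase comes to 19.6 kcal/mol at B3LYP-D3(BJ)/def2-SVP, 21.8 kcal/mol at M06-2X/6-311+G(d,p), 19.3 kcal/mol at PBE0-D3(BJ)/def2-TZVP, 23.8 kcal/mol at ωB97X-D/def2-TZVP and 21.5 kcal/mol at ωB97M-V/def2-TZVP. Taken one at a time against the level of the geometries themselves, going from B3LYP-D3(BJ)/def2-SVP to M06-2X/6-311+G(d,p)//B3LYP-D3(BJ)/def2-SVP, in electronic energy in the gas phase, raises the barrier, counted from the complex of the two partners, by 2.2 kcal/mol. In the same comparison, going from B3LYP-D3(BJ)/def2-SVP to PBE0-D3(BJ)/def2-TZVP//B3LYP-D3(BJ)/def2-SVP, in electronic energy in the gas phase, moves the barrier, counted from the complex of the two partners, by 0.3 kcal/mol: the two values count as about the same. Finally, going from B3LYP-D3(BJ)/def2-SVP to ωB97X-D/def2-TZVP//B3LYP-D3(BJ)/def2-SVP, in electronic energy in the gas phase, raises the barrier, counted from the complex of the two partners, by 4.2 kcal/mol.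

The continuum models come last. Going from the gas phase to a conductor-like polarizable continuum model of acetonitrile at B3LYP-D3(BJ)/def2-SVP, in electronic energy, moves the barrier, counted from the complex of the two partners, by 0.3 kcal/mol: the two values count as about the same. With the second model of that solvent, going from the gas phase to the SMD (solvation model based on density) continuum model of acetonitrile at B3LYP-D3(BJ)/def2-SVP, in electronic energy, moves the barrier, counted from the complex of the two partners, by 0.1 kcal/mol: the two values count as about the same. For the other solvent, going from the gas phase to a conductor-like polarizable continuum model of toluene at B3LYP-D3(BJ)/def2-SVP, in electronic energy, moves the barrier, counted from the complex of the two partners, by 0.1 kcal/mol: the two values count as about the same. And with its second model, going from the gas phase to the SMD (solvation model based on density) continuum model of toluene at B3LYP-D3(BJ)/def2-SVP, in electronic energy, moves the barrier, counted from the complex of the two partners, by 0.2 kcal/mol: the two values count as about the same.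

The step ends with a reaction energy of -40.6 kcal/mol in electronic energy between the minima at the two ends of the path at B3LYP-D3(BJ)/def2-SVP in the gas phase. The same step has a reaction energy of -45.7 kcal/mol in electronic energy between the minima at the two ends of the path at ωB97M-V/def2-TZVP//B3LYP-D3(BJ)/def2-SVP in the gas phase.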